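At the reactant end of the path, before any bond has started to change, the whole step can be read from its two drawn structures: `Cl[C:9][CH2:3]c1ccco1>>Cl/[CH:9]=[CH:3]/c1ccco1`. As drawn, from left to right, this step is a 1,2-shift of hydrogen in a singlet carbene.

In the reactant, `Cl[C:9][CH2:3]c1ccco1`, C9 is the carbene carbon. It is bonded to two atoms, a chlorine and C3, and it bears no hydrogen. C3 is a saturated methylene carbon: it bears H3, a second hydrogen that has no label, and the furan ring, and its fourth bond goes to C9. The furan is a five-membered ring of four carbons and one oxygen. It is attached through a ring carbon that stands next to the ring oxygen, and none of its atoms carries a label. The chlorine therefore sits on the carbon that receives the hydrogen, and the ring sits on the carbon that gives it up.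

Three bonds change between the two ends of the path. H3-C9 forms, and H3-C3 breaks. The two carbons that H3 connects in this way are bonded to each other in the reactant, and the hydrogen travels between these adjacent atoms. C3-C9, a single bond as drawn in the reactant, rises to a double bond.

The product is `Cl/[CH:9]=[CH:3]/c1ccco1`. Each carbon of its double bond bears one hydrogen: C9 bears the former H3 and the chlorine, and C3 bears the unnamed hydrogen and the furan ring. Counting attached atoms, C3 goes from four to three and C9 goes from two to three. The chlorine stays on C9 and the furan ring stays on C3, so the new double bond carries both groups directly. One molecule enters the step and one leaves it, with the same atoms on both sides. No ring forms or opens, the furan is drawn with the same connections in both structures, and neither structure carries a formal charge.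

Energies are electronic, at B3LYP-D3(BJ)/def2-SVP in the gas phase, counted from the minimum at the reactant end of the path; how far a bond has come means the share made of its change in Wiberg bond order between the path's two ends. The step has a barrier of 7.5 kcal/mol and a reaction energy of -65.9 kcal/mol. The saddle point has H3-C9 at 1.36 Å (bond order 0.40) and H3-C3 at 1.28 Å (bond order 0.49). 41%: so far, on the mean, the two forming and breaking bonds have come at the saddle point; over 74 steps of the class, computed alike, the median is 48%, and the middle eight tenths run from 38% to 52%: this step lies inside that span. Of these steps the half with a reaction energy of -53.6 kcal/mol or under has its saddle points at a median of 44%, the other half at 51%: in this class the bonds have come less far at the saddle points of the more downhill steps; this step is of the more downhill half. Three classes computed alike, in the order of their median reaction energies, each with that median and with the median of how far the bonds have come at its saddle points: this step's class, 74 steps: -53.6 kcal/mol, 48%; a loss of carbon dioxide from a beta-lactone ([2+2] cycloreversion to an alkene), 167 steps: -14.9 kcal/mol, 59%; a [2+2] cycloreversion of a beta-lactam to an alkene and an isocyanate, 35 steps: +13.6 kcal/mol, 66%. On a next step of this step's class allow for 10 points to either side of the class's median: eight of ten or more of its steps lie within that; less far the more downhill that next step is.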